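Notes on this step, for later. The forecaster could see the structures, the bonds that change, the level, the medium and what was asked. It could see no number of the calculation: no energy, no distance, no bond order, no charge.

The reaction as drawn is `C[C:4](=[O:1])/[CH:3]=[C:8](/c1cccc(C#N)c1)[CH3:2]>>C/[C:4]([OH:1])=[CH:3]/[C:8](c1cccc(C#N)c1)=[CH2:2]`. The step drawn here, read from left to right, is a [1,5] sigmatropic shift of hydrogen from a methyl group, cis to the carbonyl group, to the oxygen of an enone or enal, giving a dienol.

Reading the drawing atom by atom: C2 is the methyl carbon on C8, and H2 is one of its hydrogens. C8 is double-bonded to C3 and also carries the aryl ring with the cyano group. C3 is joined to C4, the carbonyl carbon, which bears O1 and a methyl group of its own. On the product side the former H2 sits on O1. H2-C2 breaks and H2-O1 forms. C2-C8 rises to a double bond and C3-C4 rises to a double bond. C8-C3 drops to a single bond and C4-O1 drops to a single bond.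

The forecaster reasoned that a ketone going over to an enol would put the product well above the reactant in free energy. It reasoned that an uphill step of this kind should have a saddle point looking more like the dienol than the ketone. The forecaster expected H2 to stand closer to O1 than to C2 at that point and the carbon-hydrogen bond to be stretched considerably. The forecaster argued that a methyl hydrogen would lack acidity (a mistake here, since the γ hydrogens of an enone are vinylogously acidic) and that a nearly linear passage between carbon and oxygen would cost a lot of energy. The forecaster concluded that the transition state would be late. It guessed one figure for the barrier and one distance each for H2-C2 and H2-O1.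

Now the calculation, one question at a time. What follows is free energy (harmonic, 1 M) at B3LYP-D3(BJ)/def2-SVP in the gas phase, with each barrier counted from the reactant at its lowest located minimum, wherever nothing else is named. The two ends of the step are separated by a reaction energy of 11.2 kcal/mol between the reactant and the product, each at its lowest located minimum, in free energy (harmonic, 1 M) at B3LYP-D3(BJ)/def2-SVP in the gas phase.

Then the climb itself. Three other readings come first, all on one set of structures. One of them is a barrier that comes to 28.2 kcal/mol above the reactant at its lowest located minimum, in free energy (harmonic, 1 M) at B3LYP-D3(BJ)/6-31G(d)//B3LYP-D3(BJ)/def2-SVP in the gas phase. The second is a barrier that comes to 23.4 kcal/mol above the reactant at its lowest located minimum, in free energy (harmonic, 1 M) at PBE0-D3(BJ)/def2-TZVP//B3LYP-D3(BJ)/def2-SVP in the gas phase. The third is a barrier that comes to 27.3 kcal/mol above the reactant at its lowest located minimum, in free energy (harmonic, 1 M) at ωB97M-V/def2-TZVP//B3LYP-D3(BJ)/def2-SVP in the gas phase. The home reading for these notes is a barrier that comes to 24.7 kcal/mol above the reactant at its lowest located minimum, in free energy (harmonic, 1 M) at B3LYP-D3(BJ)/def2-SVP in the gas phase. The blind forecast of 31.0 kcal/mol for the barrier in free energy (harmonic, 1 M) above the reactant at its lowest located minimum at B3LYP-D3(BJ)/def2-SVP in the gas phase lies 6.3 kcal/mol over the calculated value.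

Now the geometry, one bond to H2 at a time. The carbon side opens with an H2-C2 distance of 1.09 Å at the reactant end of the path. Next comes an H2-C2 distance of 1.39 Å at the transition state. The forecast of 1.42 Å for H2-C2 is 0.03 Å longer than the calculated value and counts as a hit.

The oxygen side, read from the other end of the path, has an H2-O1 distance of 0.97 Å at the product end of the path. Going back along the path, there comes an H2-O1 distance of 1.24 Å at the transition state. The forecast of 1.22 Å for H2-O1 is 0.02 Å shorter than the calculated value and counts as a hit.

Charges and bond orders need their definition here. Charges are IAO charges and bond orders are Wiberg bond orders in the IAO basis. The moving hydrogen carries a charge of 0.18 e on H2 at the reactant end of the path, and then a charge of 0.27 e on H2 at the transition state. C2 has a charge of -0.41 e on C2 at the reactant end of the path, and then a charge of -0.46 e on C2 at the transition state. O1 has a charge of -0.41 e on O1 at the reactant end of the path, and then a charge of -0.43 e on O1 at the transition state.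

The two bonds to H2 come out as H2-O1 with a bond order of 0.42 and H2-C2 with a bond order of 0.43. The carbon chain between them has C2-C8 with a bond order of 1.34, C3-C4 with a bond order of 1.35 and C8-C3 with a bond order of 1.37. The carbonyl end has C4-O1 with a bond order of 1.42.

How far along is each change? H2-O1 stands at 50% of its change in bond order, and H2-C2 stands at 55% of its change in bond order. On average the two forming and breaking bonds stand at 53% of their change in bond order. At the transition state, H2-C2 and H2-O1 are about equally far along, with a synchronicity of 0.96 at the transition state. Across the whole step, the path runs in one stage.

The remaining question is where the transition state lies: the blind forecast that the transition state would be late does not hold: the transition state is central.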